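Student: How do these two molecules close a ring, and how high is the climb on the way there?

Tutor: What does the transition state on the way to that ring look like? Let us start from the drawn structures and work forward, one question at a time. Here is the reaction: `COc1cccc([C:3]#[N+:2][CH2-:8])c1.C[C:1](C(F)(F)F)=[O:6]>>COc1cccc([C:3]2=[N:2][CH2:8][O:6][C@@:1]2(C)C(F)(F)F)c1`. As drawn, from left to right, this step is a 1,3-dipolar cycloaddition of a nitrile ylide to a carbonyl group. Partner A is `[CH2-:8][N+:2]#[C:3]c1cccc(OC)c1`, which bears N2, C3 and C8, and partner B is `C[C:1](=[O:6])C(F)(F)F`, which bears C1 and O6.

Which bonds have to form? Two bonds form, C3-C1 and C8-O6, and the product holds a five-membered ring. C1-O6 drops to a single bond, and N2-C3 drops from a triple to a double bond. Which groups sit on the reacting atoms? C3 carries an aryl ring with a methoxy group. C1 carries a methyl group and a trifluoromethyl group. C8 is a methylene end with the formal negative charge, and N2 has the formal positive charge. What stays open is the shape of the transition state, the height of the climb and the place where the step ends.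

How long are the two new bonds at the transition state? The optimised structure has 2.17 Å for C3-C1 and 2.38 Å for C8-O6 at the transition state. In the ring, these bonds end as C3-C1 at 1.55 Å at the product end of the path and C8-O6 at 1.43 Å. A word on terms for what comes next: by bond order is meant the Wiberg bond order in the IAO basis, by charge the IAO charge, at B3LYP-D3(BJ)/def2-SVP.

How far has each forming bond come? The bond order of C3-C1 at the transition state, 0.35, is larger than that of C8-O6, 0.16. C3-C1 has covered 29% of the way to its product bond order at the transition state, and C8-O6 has covered 14% of the way to its product bond order. The two forming bonds have made 21% of their change in bond order on average. What about C1-O6 and C8-N2? The computed structure has C1-O6 with a bond order of 1.59 and C8-N2 with a bond order of 1.61. Where between reactant and product does this structure lie? The saddle point is early.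

Now for the energies. Unless the sentence names something else, read every energy as electronic energy at ωB97M-V/def2-TZVP on geometries from B3LYP-D3(BJ)/def2-SVP in the gas phase and every barrier as measured from the complex of the two partners. Which partner gives electrons? Compare the two ways in which the frontier orbitals can pair up: the gap from the HOMO of partner B to the LUMO of partner A at B3LYP-D3(BJ)/def2-SVP, 6.4 eV, is larger than the gap from the HOMO of partner A to the LUMO of partner B at B3LYP-D3(BJ)/def2-SVP, 3.7 eV. In the calculation, partner A has given up 0.31 e of charge at the transition state, and partner B has taken up 0.31 e of charge at the transition state.

What does it cost to bend each partner into its shape at the transition state? The electronic distortion energy of partner B at B3LYP-D3(BJ)/def2-SVP in the gas phase, 10.8 kcal/mol, is larger than that of partner A, 8.8 kcal/mol. Once bent, the partners meet with an electronic interaction energy of -28.5 kcal/mol between the two distorted partners at the transition state at B3LYP-D3(BJ)/def2-SVP in the gas phase.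

How high is the climb, then? The step has a barrier that comes to 1.6 kcal/mol above the complex of the two partners, in electronic energy at ωB97M-V/def2-TZVP//B3LYP-D3(BJ)/def2-SVP in the gas phase. And where does the step end? The ring closes with a reaction energy of -56.5 kcal/mol between the minima at the two ends of the path, in electronic energy at ωB97M-V/def2-TZVP//B3LYP-D3(BJ)/def2-SVP in the gas phase.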